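In `CC/[CH:6]=[N+:5](/C)[O-:2]`, C6 carries an ethyl group and a hydrogen and is double-bonded to N5. N5 bears a methyl group and O2, with a formal positive charge on N5 and a formal negative charge on O2. In `C=CC[CH:8]=[CH2:3]`, C3 is a methylene end and C8, its double-bond partner, carries an allyl group. The product is `C=CC[C@@H:8]1[C@@H:6](CC)[N:5](C)[O:2][CH2:3]1`. There C8 keeps the allyl group, C6 keeps the ethyl group, N5 keeps the methyl group, and a five-membered ring runs through C8, C6, N5, O2 and C3. As drawn, from left to right, this step is a 1,3-dipolar cycloaddition of a nitrone to an alkene.

Two bonds form, C6-C8 and O2-C3. C6-N5 drops to a single bond. C8-C3 drops to a single bond. The transition state is endo, and its reacting atoms form a ring of five atoms. This one saddle point can be given several numbers, each correct on its own terms. How high does it lie above the separated molecules? By how much does that figure move when the level of theory changes on unchanged geometries? And by how much when a solvent continuum enters?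

Unless something else is named, an energy here is an electronic energy at ωB97M-V/def2-TZVP on geometries from B3LYP-D3(BJ)/def2-SVP in the gas phase and a barrier is counted from the separated molecules. On that footing, the step has a barrier that comes to 15.6 kcal/mol above the separated molecules, in electronic energy at ωB97M-V/def2-TZVP//B3LYP-D3(BJ)/def2-SVP in the gas phase. The same saddle point can now be taken through the other levels. Level after level on the same structures (the saddle point and the minima on both sides, from B3LYP-D3(BJ)/def2-SVP), the barrier in electronic energy above the separated molecules in the gas phase reads 10.2 kcal/mol at B3LYP-D3(BJ)/def2-SVP, 19.5 kcal/mol at B3LYP/6-31G(d), 14.5 kcal/mol at M06-2X/6-311+G(d,p), 13.3 kcal/mol at PBE0-D3(BJ)/def2-TZVP and 15.6 kcal/mol at ωB97M-V/def2-TZVP.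

Three of these levels can be held against the one that produced the geometries. For the first, set against B3LYP-D3(BJ)/def2-SVP, B3LYP/6-31G(d)//B3LYP-D3(BJ)/def2-SVP raises the barrier, counted from the separated molecules, by 9.3 kcal/mol; both barriers are in electronic energy in the gas phase. For the second, set against B3LYP-D3(BJ)/def2-SVP, M06-2X/6-311+G(d,p)//B3LYP-D3(BJ)/def2-SVP raises the barrier, counted from the separated molecules, by 4.3 kcal/mol; both barriers are in electronic energy in the gas phase. For the third, set against B3LYP-D3(BJ)/def2-SVP, PBE0-D3(BJ)/def2-TZVP//B3LYP-D3(BJ)/def2-SVP raises the barrier, counted from the separated molecules, by 3.1 kcal/mol; both barriers are in electronic energy in the gas phase.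

Two solvents remain, each treated with two continuum models. In the calculation, the barrier, counted from the separated molecules, rises by 3.1 kcal/mol on the way from the gas phase into a conductor-like polarizable continuum model of acetonitrile, at B3LYP-D3(BJ)/def2-SVP, in electronic energy. With the second model of that solvent, the barrier, counted from the separated molecules, rises by 2.8 kcal/mol on the way from the gas phase into the SMD (solvation model based on density) continuum model of acetonitrile, at B3LYP-D3(BJ)/def2-SVP, in electronic energy. Turning to the other solvent, the barrier, counted from the separated molecules, rises by 1.7 kcal/mol on the way from the gas phase into a conductor-like polarizable continuum model of toluene, at B3LYP-D3(BJ)/def2-SVP, in electronic energy. With its second model, the barrier, counted from the separated molecules, rises by 2.0 kcal/mol on the way from the gas phase into the SMD (solvation model based on density) continuum model of toluene, at B3LYP-D3(BJ)/def2-SVP, in electronic energy.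

Where does the step lead, once the five-membered ring stands? The step ends on a reaction energy that comes to -22.3 kcal/mol between the minima at the two ends of the path, in electronic energy at B3LYP-D3(BJ)/def2-SVP in the gas phase. It also shows a reaction energy that comes to -27.3 kcal/mol between the minima at the two ends of the path, in electronic energy at ωB97M-V/def2-TZVP//B3LYP-D3(BJ)/def2-SVP in the gas phase.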